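At the saddle point of `C[C:3](C)=[S+:1][O-:6].COC(=O)[C:5]#[C:2]C(F)(F)F>>COC(=O)[C:5]1=[C:2](C(F)(F)F)[C:3](C)(C)[S:1][O:6]1`, the reacting atoms form a ring of five atoms: S1, C3, C2, C5 and O6. The step drawn here, read from left to right, is a 1,3-dipolar cycloaddition of a sulfine (a thiocarbonyl oxide) to an alkyne. Reading the drawing, two bonds must form, C3-C2 and O6-C5. C3-S1 drops to a single bond, and the triple bond C2-C5 ends up as a double bond in the product. C3 carries two methyl groups, C2 the trifluoromethyl group and C5 the ester group.

A careful reader asks where any energy for this step comes from. The saddle point and the minima on both sides were optimised at B3LYP-D3(BJ)/def2-SVP, and every other level named here is a single point on those structures. Three things are open. How high is the barrier at the level of the optimisation? What is the reaction energy? How far do both numbers differ from level to level?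

Unless something else is named, an energy here is an electronic energy at B3LYP-D3(BJ)/def2-SVP in the gas phase, and a barrier is counted from the separated molecules. For the barrier, the calculation finds a barrier of 6.1 kcal/mol in electronic energy above the separated molecules at B3LYP-D3(BJ)/def2-SVP in the gas phase. The step as a whole carries a reaction energy in electronic energy between the separate, relaxed molecules of the two sides at B3LYP-D3(BJ)/def2-SVP in the gas phase that comes to -64.5 kcal/mol.

What part does the dispersion term play in that barrier? At B3LYP-D3(BJ)/def2-SVP, in electronic energy, the D3(BJ) dispersion term lowers the barrier, counted from the separated molecules, by 9.9 kcal/mol.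

What, then, does B3LYP/def2-SVP give, a level with no such term? Its answer is a barrier of 16.1 kcal/mol in electronic energy above the separated molecules at B3LYP/def2-SVP//B3LYP-D3(BJ)/def2-SVP in the gas phase. Beside it stands a reaction energy in electronic energy between the separate, relaxed molecules of the two sides at B3LYP/def2-SVP//B3LYP-D3(BJ)/def2-SVP in the gas phase that comes to -54.8 kcal/mol.

And with the basis set changed, at B3LYP/6-31G(d)? Here the step has a barrier of 16.0 kcal/mol in electronic energy above the separated molecules at B3LYP/6-31G(d)//B3LYP-D3(BJ)/def2-SVP in the gas phase. For the two sides there is a reaction energy in electronic energy between the separate, relaxed molecules of the two sides at B3LYP/6-31G(d)//B3LYP-D3(BJ)/def2-SVP in the gas phase that comes to -53.1 kcal/mol. The shift needs stating too: set against B3LYP-D3(BJ)/def2-SVP, B3LYP/6-31G(d)//B3LYP-D3(BJ)/def2-SVP raises the barrier, counted from the separated molecules, by 9.9 kcal/mol, both in electronic energy in the gas phase.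

Now a different functional: what does M06-2X/6-311+G(d,p) give? The saddle point comes out with a barrier of 10.7 kcal/mol in electronic energy above the separated molecules at M06-2X/6-311+G(d,p)//B3LYP-D3(BJ)/def2-SVP in the gas phase. The step carries a reaction energy in electronic energy between the separate, relaxed molecules of the two sides at M06-2X/6-311+G(d,p)//B3LYP-D3(BJ)/def2-SVP in the gas phase that comes to -64.3 kcal/mol. How large is the shift? Set against B3LYP-D3(BJ)/def2-SVP, M06-2X/6-311+G(d,p)//B3LYP-D3(BJ)/def2-SVP raises the barrier, counted from the separated molecules, by 4.6 kcal/mol, both in electronic energy in the gas phase.

One single point remains to be checked. It gives a barrier of 17.7 kcal/mol in electronic energy above the separated molecules at M06-2X/def2-TZVP//B3LYP-D3(BJ)/def2-SVP in the gas phase. The two sides are separated by a reaction energy in electronic energy between the separate, relaxed molecules of the two sides at M06-2X/def2-TZVP//B3LYP-D3(BJ)/def2-SVP in the gas phase that comes to -52.6 kcal/mol. And the shift for this last one? Set against B3LYP-D3(BJ)/def2-SVP, M06-2X/def2-TZVP//B3LYP-D3(BJ)/def2-SVP raises the barrier, counted from the separated molecules, by 11.5 kcal/mol, both in electronic energy in the gas phase.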